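Begin with the frontier orbitals, and with who is who: partner A is `C[N:9]=[C:3]=[N:6]c1ccc(C#N)cc1`, which bears C3, N6 and N9, and partner B is `[O:10]=[CH:5][OH:1]`, which bears O1, H1, C5 and O10. Where do the filled and empty levels lie? The calculation places the HOMO of partner A at -6.5 eV at B3LYP-D3(BJ)/def2-SVP and the LUMO of partner A at -1.7 eV at B3LYP-D3(BJ)/def2-SVP. For the other molecule it places the HOMO of partner B at -8.0 eV at B3LYP-D3(BJ)/def2-SVP and the LUMO of partner B at -0.1 eV at B3LYP-D3(BJ)/def2-SVP. Which pairing of a filled with an empty level lies closer? The gap from the HOMO of partner A to the LUMO of partner B at B3LYP-D3(BJ)/def2-SVP, 6.4 eV, and the gap from the HOMO of partner B to the LUMO of partner A at B3LYP-D3(BJ)/def2-SVP, 6.3 eV, are about the same.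

What has to happen can be read off the drawing: `C[N:9]=[C:3]=[N:6]c1ccc(C#N)cc1.[O:10]=[CH:5][OH:1]>>C/[N:9]=[C:3](/[NH:6]c1ccc(C#N)cc1)[O:10][CH:5]=[O:1]`. As drawn, from left to right, this step is an addition of a carboxylic acid to a carbodiimide over a ring of six, giving the O-acylisourea. N6-H1 and C3-O10 form, and O1-H1 breaks. O10 is the doubly bonded oxygen of the acid, and O1 is the oxygen that bears H1. N6 carries the ring with the cyano group, N9 carries a methyl group, and both nitrogens stand on C3. In the drawn product, C5-O1 rises to a double bond, while O10-C5 and N6-C3 each drop to a single bond.

How far apart do the reacting atoms stand at the transition state? The optimised structure has N6-H1 at 1.21 Å and C3-O10 at 2.05 Å and O1-H1 at 1.28 Å at the transition state. How far has each bond come? Bond orders are Wiberg bond orders in the IAO basis, at B3LYP-D3(BJ)/def2-SVP. Here N6-H1 has made 54% of its change in bond order at the transition state, and O1-H1 has made 54% of its change in bond order. For the new carbon-oxygen bond, C3-O10 has made 28% of its change in bond order. Do the two bonds at H1 move as a pair? Along the path O1-H1 and N6-H1 change together. Where between the two ends does this structure lie, and is there any intermediate on the way? This is a central transition state, and the path runs in one stage.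

What does it cost to bend each molecule into this shape? For the energies, the level is ωB97M-V/def2-TZVP//B3LYP-D3(BJ)/def2-SVP in the gas phase, the energies are given in electronic energy and a barrier is counted from the separated molecules, unless something else is named. The electronic distortion energy of partner B at B3LYP-D3(BJ)/def2-SVP in the gas phase, 31.1 kcal/mol, is larger than that of partner A, 15.9 kcal/mol. What do the two bent molecules gain from each other? The calculation finds an electronic interaction energy of -45.7 kcal/mol between the two distorted partners at the transition state at B3LYP-D3(BJ)/def2-SVP in the gas phase.

How high is the step, then? It has a 7.1 kcal/mol barrier in electronic energy above the separated molecules at ωB97M-V/def2-TZVP//B3LYP-D3(BJ)/def2-SVP in the gas phase. And where does it end? The two sides are separated by a reaction energy of -16.1 kcal/mol in electronic energy between the separate, relaxed molecules of the two sides at ωB97M-V/def2-TZVP//B3LYP-D3(BJ)/def2-SVP in the gas phase.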